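Bonds to make, read off `C[c:11]1[n:5][n:2][cH:1][n:4][n:6]1.CC[C:9]#[C:7]C>>CC[C:9]1=[C:7](C)[C@@:11]2(C)[N:5]=[N:2][C@@H:1]1[N:4]=[N:6]2`: C11-C7 and C1-C9. No bond breaks as drawn. As drawn, from left to right, this step is a Diels-Alder reaction of an azine with an alkyne.

The azine is `C[c:11]1[n:5][n:2][cH:1][n:4][n:6]1`, a tetrazine: a six-membered ring running C11, N5, N2, C1, N4, N6, with four nitrogens and two carbons. C11 carries a methyl group and C1 a hydrogen. The alkyne is `C[C:7]#[C:9]CC`, a five-carbon chain with the triple bond C7-C9 inside it; C7 carries a methyl group and C9 an ethyl group. C11-C7 joins the two methyl-bearing carbons, and C1-C9 joins the hydrogen-bearing ring carbon to the ethyl-bearing alkyne carbon. C7-C9 drops to a double bond. In the azine ring, C11-N5, C11-N6, C1-N2 and C1-N4 each drop to a single bond, while N5-N2 and N6-N4 each rise to a double bond. The product is `CC[C:9]1=[C:7](C)[C@:11]2(C)[N:6]=[N:4][C@H:1]1[N:2]=[N:5]2`, a bicycle with C11 and C1 as bridgeheads, linked by three two-atom bridges: N5-N2, N6-N4 and C7-C9.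

All barriers rest on electronic energies from B3LYP-D3(BJ)/def2-SVP; as its zero a barrier has the separated molecules; no structure was relaxed in a solvent model: each such model acts on the gas-phase geometries as they are. In a conductor-like polarizable continuum model of acetonitrile this step's barrier is 14.3 kcal/mol; in the SMD (solvation model based on density) continuum model of acetonitrile it is 17.1 kcal/mol; the shift with the change of model is +2.8 kcal/mol. In the class as counted, 57 steps, the barrier shifts by a median of +2.0 kcal/mol, in eight of ten steps by +1.4 kcal/mol to +2.5 kcal/mol; this step is one of the counted; it lies above that span. Should a further step of the class come up, the class's rule gives that step's barrier in the SMD model of acetonitrile as the one in the conductor-like model of acetonitrile plus 2.0 kcal/mol; the margin on that is 0.6 kcal/mol, the farthest that the span runs from its median; the margin speaks of the shift alone and leaves open whether either model is right. Taking this step as the case, 14.3 kcal/mol plus 2.0 kcal/mol is 16.3 kcal/mol; in the SMD model of acetonitrile the calculation finds 17.1 kcal/mol; the two lie 0.8 kcal/mol apart, outside the margin; without the 2.0 kcal/mol of the rule the gap is 2.8 kcal/mol.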